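`C[C:2](O)=[O:1].N[C:5](=O)[CH3:7]`

C2 of the carboxylic acid carries a methyl group, a hydroxyl group and the doubly bonded oxygen O1, while C5 of the amide carries an amino group, a carbonyl oxygen and the methyl carbon C7. The reaction as drawn is `C[C:2](O)=[O:1].N[C:5](=O)[CH3:7]>>C[C:2](O)([O:1][C:5](N)=O)[CH3:7]`. In the product, C2 bears two methyl groups, a hydroxyl group and O1, and O1 links C2 to C5, which keeps its amino group and its carbonyl oxygen. Two bonds form, C2-C7 and O1-C5. C7-C5 breaks, and C2-O1 drops to a single bond. The reacting atoms form a ring of four atoms at the transition state.

From these structures the forecaster reasoned that each half of the exchange would be unfavourable on its own. The forecaster judged a carbonyl oxygen to be a weak nucleophile and the amide carbon C5 to be a poor electrophile. The forecaster thought that a methyl group would migrate only reluctantly through a cyclic arrangement. The forecaster concluded that the barrier would be very high. A transition state at such a height should resemble the product and lie late. The forecaster reasoned that the incoming oxygen would push C7 away from C5, with C7-C5 stretching clearly before C2-C7 would be established. The forecaster pictured addition followed by migration and concluded that the path would run in two stages.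

For the path itself, energies are given in electronic energy at B3LYP-D3(BJ)/def2-SVP in the gas phase, unless something else is named, and a barrier is counted from the complex of the two partners. Bond orders are Wiberg bond orders in the IAO basis. The bonds to watch are C2-C7, O1-C5 and C7-C5. At 24% of the stretch of the path in which the bonds change the electronic energy at B3LYP-D3(BJ)/def2-SVP in the gas phase is 66.7 kcal/mol above the complex of the two partners, with C2-C7 at 2.35 Å (bond order 0.04), O1-C5 at 1.90 Å (0.20), C7-C5 at 1.86 Å (0.78).

Where does the transition state lie? The transition state lies at 48% of the stretch of the path in which the bonds change. As for its position, the blind forecast that the transition state would be late does not hold: judged by how far the bond changes have come at the transition state, 46% on average (under 40% early, over 60% late), the transition state is central; the per cent of the stretch says where it lies on the way, which is another measure.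

How high is the barrier? In the calculation, the saddle point carries a 93.3 kcal/mol barrier in electronic energy above the complex of the two partners at ωB97M-V/def2-TZVP//B3LYP-D3(BJ)/def2-SVP in the gas phase. Beside it stands a 92.2 kcal/mol barrier in electronic energy above the complex of the two partners at B3LYP-D3(BJ)/def2-SVP in the gas phase. The blind forecast of 65.0 kcal/mol for the barrier in electronic energy above the complex of the two partners at B3LYP-D3(BJ)/def2-SVP in the gas phase was 27.2 kcal/mol too low.

How do the bonds change along the path? The blind forecast that the path would run in two stages does not hold: along the path the bonds change in one stage. On the sequence, the forecast that C7-C5 would change before C2-C7 along the path has the numbers leaning in its favour: they put C7-C5 ahead, though not by enough on every measure for a firm call.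

Beyond the saddle point, attention returns to C2-C7, O1-C5 and C7-C5. At 98% of the stretch of the path in which the bonds change the electronic energy at B3LYP-D3(BJ)/def2-SVP in the gas phase is 28.6 kcal/mol above the complex of the two partners, with C2-C7 at 1.69 Å (bond order 0.94), O1-C5 at 1.40 Å (0.94), C7-C5 at 2.45 Å (0.01). The point at 98% of that stretch is not the path's end: its energy stands 24.7 kcal/mol above the minimum at the product end of the path. The calculation gives a reaction energy in electronic energy between the minima at the two ends of the path at B3LYP-D3(BJ)/def2-SVP in the gas phase that comes to 3.9 kcal/mol.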